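`C[C:9]#[N+:4][C-:3](c1ccc(C(F)(F)F)cc1)[CH:5]=[CH2:8]`

What does swapping one group on C3 do to the barrier of this ring closure, and where in the transition state can you see the difference? Here is the member with the 4-(trifluoromethyl)phenyl group: `C[C:9]#[N+:4][C-:3](c1ccc(C(F)(F)F)cc1)[CH:5]=[CH2:8]>>C[C:9]1=[N:4][C:3](c2ccc(C(F)(F)F)cc2)=[CH:5][CH2:8]1`. And here is the member with the methoxy group: `CO[C-:3]([CH:5]=[CH2:8])[N+:4]#[C:9]C>>CO[C:3]1=[CH:5][CH2:8][C:9](C)=[N:4]1`.

Read the two drawings together. Each reactant is an open chain running C9, N4, C3, C5, C8, with a plus charge on N4 and a minus charge on C3. C9-C8 forms and closes the ring. C3-C5 rises to a double bond, N4-C9 drops from a triple to a double bond, and C5-C8 drops to a single bond. Count the ring of the drawn product and you reach five atoms.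

Where does the change sit? The varied group hangs on C3. That atom is neither end of the new bond: C5 stands between it and C8, and N4 stands between it and C9. Three questions are open, then. Does the barrier move at all, and which way? Does the new bond look different at the saddle point? Do its two ends carry different charges?

Start with the barrier. Energies are given in electronic energy at ωB97M-V/def2-TZVP//B3LYP-D3(BJ)/def2-SVP in the gas phase, unless something else is named, and a barrier is counted from the reactant at its lowest located minimum. For this pair, the calculation finds that going from the methoxy member to the 4-(trifluoromethyl)phenyl member raises the barrier in electronic energy above the reactant at its lowest located minimum at ωB97M-V/def2-TZVP//B3LYP-D3(BJ)/def2-SVP in the gas phase by 1.1 kcal/mol, from 7.8 kcal/mol to 8.9 kcal/mol. The geometries come with energies of their own, and there the barrier in electronic energy above the reactant at its lowest located minimum at B3LYP-D3(BJ)/def2-SVP in the gas phase for the 4-(trifluoromethyl)phenyl member, 11.5 kcal/mol, is higher than that for the methoxy member, 10.1 kcal/mol.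

Now put the two transition states side by side. By bond order is meant the Wiberg bond order in the IAO basis, by charge the IAO charge, at B3LYP-D3(BJ)/def2-SVP. The transition state is early in both members. Take the new bond. How long is C9-C8 at each saddle point? In the optimised structures, C9-C8 at the transition state of the methoxy member, 2.47 Å, is longer than that bond at the transition state of the 4-(trifluoromethyl)phenyl member, 2.42 Å.

Where does each step end, once the ring is closed? As computed, the reaction energy in electronic energy between the separate, relaxed molecules of the two sides at ωB97M-V/def2-TZVP//B3LYP-D3(BJ)/def2-SVP in the gas phase for the methoxy member, -54.4 kcal/mol, is lower than that for the 4-(trifluoromethyl)phenyl member, -52.1 kcal/mol.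

Return now to the saddle points and the two ends of the new bond. What sits on C8, the methylene end? Here the charge on C8 at the transition state of the 4-(trifluoromethyl)phenyl member, -0.32 e, is more negative than that at the transition state of the methoxy member, -0.29 e. And on C9, the carbon bonded to N4? There the charge on C9 at the transition state of the methoxy member, 0.01 e, is more negative than that at the transition state of the 4-(trifluoromethyl)phenyl member, 0.08 e.

Does the charge on C9 go along with the barrier here?

In this pair the lower barrier in electronic energy above the reactant at its lowest located minimum at ωB97M-V/def2-TZVP//B3LYP-D3(BJ)/def2-SVP in the gas phase goes with the less positive charge on C9 at the transition state.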